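`C[S@:1](=[O:3])[S:8][CH:9](c1ccco1)c1ccco1`

Two furan rings sit on one carbon of this molecule, each joined through the ring carbon next to its ring oxygen. That carbon, C9, also carries one hydrogen, H9, and a sulfur, S8. The sulfur S8 has just two neighbours, C9 and a second sulfur, S1. S1 bears a methyl group and a doubly bonded oxygen, O3, and is drawn with a defined configuration. No formal charge is drawn on S1 or O3. The reaction as drawn is `C[S@:1](=[O:3])[S:8][CH:9](c1ccco1)c1ccco1>>C[S:1][OH:3].c1coc([C:9](c2ccco2)=[S:8])c1`. As drawn, from left to right, this step is a syn elimination of a thiosulfinate over five centres, giving a thiocarbonyl compound and a sulfenic acid. The reactant is one neutral molecule, with C9, S8, S1 and O3 joined in a chain. H9 passes from C9 to O3: the C9-H9 bond breaks and the H9-O3 bond forms. The S1-S8 bond breaks in the same step, cutting the molecule in two. C9-S8 rises to a double bond, and S1-O3 drops to a single bond. At the saddle point the reacting atoms form a ring of five atoms: C9, S8, S1, O3 and H9. The products are the thiocarbonyl compound, whose C9 stands between the two furan rings, and the sulfenic acid, with its methyl group on S1. One level serves throughout, B3LYP-D3(BJ)/def2-SVP, and the energies are electronic; the geometries are those optimised in the gas phase, and a solvent model enters by single-point energies on them; each barrier stands above the reactant at its lowest located minimum. From a conductor-like polarizable continuum model of acetonitrile to the SMD (solvation model based on density) continuum model of acetonitrile this step's barrier goes from 12.4 kcal/mol to 12.2 kcal/mol: a change of -0.2 kcal/mol. Looking at all 89 counted steps of this class, eight of ten shifts lie from -0.7 kcal/mol to -0.3 kcal/mol, around a median of -0.5 kcal/mol; this step belongs to those counted and lies above that span. With a further step of the class in view, to get the barrier in the SMD model of acetonitrile, take 0.5 kcal/mol off the one in the conductor-like model of acetonitrile; the margin that goes with the estimate is 0.2 kcal/mol (so far does the span reach from its median); that margin is on the change of model alone. Carried out on this step, the rule gives 12.4 kcal/mol less 0.5 kcal/mol, that is 11.9 kcal/mol; the calculation in the SMD model of acetonitrile gives 12.2 kcal/mol, a distance of 0.3 kcal/mol, outside the margin; had nothing been taken off, only 0.2 kcal/mol would lie between the two: this step is served better without the rule. Oxidised sulfur needs a larger basis than def2-SVP. On the same geometries the more reliable ωB97M-V/def2-TZVP puts this step's gas-phase barrier 12.2 kcal/mol higher than B3LYP-D3(BJ)/def2-SVP does.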